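`[H]/[N:9]=[C:5](/[C:1](O)=[CH:6]\C)[NH2:3]`

On C5 of the reactant sit three neighbours: the amino group through N3, the imine nitrogen N9 with its one hydrogen, and the enol carbon C1. C1 carries a hydroxyl group and is double-bonded to C6, and C6 carries one hydrogen and a methyl group. The step is drawn as `[H]/[N:9]=[C:5](/[C:1](O)=[CH:6]\C)[NH2:3]>>C[CH:6]([C:1](O)=[C:5]=[NH:9])[NH2:3]`. Steps of two public data sets, computed anew, with the same pattern of forming, breaking and order-changing bonds between the same elements make up its class.

Both molecules are open chains built from the same atoms, and neither carries a formal charge as drawn, so the step is an isomerisation: nothing enters and nothing leaves. The reactant is an amidine whose central carbon, C5, is joined to an enol. One bond forms and one breaks. N3-C6 forms, a new bond from the amino nitrogen to the alkene carbon that bears the methyl group. C5-N3 breaks, and C5 loses the amino group. C1-C6 drops to a single bond. C1-C5 rises to a double bond. C5-N9 is drawn double on both sides of the arrow. No hydrogen changes its atom in this step: N3 keeps its two hydrogens, N9 its one, and the hydroxyl group stays on C1. At the saddle point, four of the five labelled atoms, N3, C5, C1 and C6, form a ring; N9 stands outside it, and C5-N9 is the changing bond that lies outside. The product is a ketenimine: C5 now bears only C1 and N9, each by a double bond, and C6, now saturated, bears the amino group, the methyl group, its hydrogen and C1.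

Electronic energies in the gas phase, barriers from the minimum at the reactant end of the path; both levels on geometries from B3LYP-D3(BJ)/def2-SVP. From M06-2X/def2-TZVP to ωB97M-V/def2-TZVP this step's barrier goes from 78.3 kcal/mol to 77.3 kcal/mol: by -1.0 kcal/mol. Among the 181 steps of its class computed alike the median move is -1.5 kcal/mol; between -2.2 kcal/mol and -0.9 kcal/mol lie eight of ten: this step lies inside that span. What to allow for on a next step of this class computed alike: 0.7 kcal/mol around the barrier at M06-2X/def2-TZVP with the class's median added, as in eight of ten or more of these steps. This step's own sum, 76.8 kcal/mol, misses its barrier at ωB97M-V/def2-TZVP by 0.5 kcal/mol: within the allowance; with nothing added the two barriers lie 1.0 kcal/mol apart; this step is itself among the 181 steps counted.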